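The groups on and next to the reacting atoms can be read off the reaction as drawn: `COC(OC)[C-:3]([CH:5]=[CH2:8])[N+:4](C)=[CH2:6]>>COC(OC)[C:3]1=[CH:5][CH2:8][CH2:6][N:4]1C`. As drawn, from left to right, this step is a 1,5-electrocyclisation of a C-vinyl azomethine ylide.

In the reactant, C3 bears the formal negative charge and has three partners: a dimethoxymethyl group, the vinyl group made up of C5 and C8, and N4. N4 bears the formal positive charge and carries a methyl group and a double bond to C6. The five atoms C8, C5, C3, N4 and C6 form an open chain, and both of its ends are methylene carbons with no substituent. The product is a neutral five-membered ring of these same atoms, with nitrogen as its one heteroatom. C6-C8 forms and closes that ring. C5-C8 drops to a single bond, C3-C5 rises to a double bond, and N4-C6 drops to a single bond. In the drawn product, the formal charges on C3 and N4 are gone, and C6 and C8 stand side by side as ring methylene groups.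

The level is B3LYP-D3(BJ)/def2-SVP throughout, and the kind of energy is electronic; barriers are heights above the reactant at its lowest located minimum; the structures are the gas-phase ones throughout, and a solvent model is laid on them in single-point calculations. For this step the calculation gives a barrier of 10.7 kcal/mol in a conductor-like polarizable continuum model of acetonitrile and of 9.9 kcal/mol in the SMD (solvation model based on density) continuum model of acetonitrile: the change of model shifts the barrier by -0.8 kcal/mol. Taking the 169 counted steps of the class together, eight of ten shifts lie from -0.6 kcal/mol to -0.3 kcal/mol, around a median of -0.5 kcal/mol; this step, itself counted, lies below that span. With a further step of the class in view, its barrier in the conductor-like model of acetonitrile less 0.5 kcal/mol stands for the one in the SMD model of acetonitrile; the margin that goes with the estimate is 0.2 kcal/mol, the farthest that the span runs from its median; the margin is on the shift alone, not on how true either model is. For the step at hand, 10.7 kcal/mol less 0.5 kcal/mol gives 10.2 kcal/mol; the barrier computed in the SMD model of acetonitrile is 9.9 kcal/mol, a distance of 0.3 kcal/mol, outside the margin; had nothing been taken off, 0.8 kcal/mol would lie between the two.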